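How high is the barrier here? Start with the drawing: `Fc1ccc(Cc2nn3c(nc(-c4ccc(F)cc4)[c:1]3[Br:3])s2)cc1.[Cu:2]<-1([N:4]2CCCC2=O)<-[n]2ccccc2-c2cccc[n]21>>[Cu:2]<-1([c:1]2n3nc(Cc4ccc(F)cc4)sc3nc2-c2ccc(F)cc2)([Br:3])(<-[n]2c(-c3[n]1cccc3)cccc2)[N:4]1CCCC1=O`. Br3 sits on C1, a carbon of a five-membered ring fused to a second five-membered ring that holds sulfur; the carbon bonded to C1 carries a fluorophenyl group, and the sulfur ring carries a fluorobenzyl group. What happens here is the cleavage of an aryl-halogen bond at a neutral copper complex, an oxidative addition. As the drawing has it, Cu2-C1 and Cu2-Br3 form, and C1-Br3 breaks. The neural network potential OrbMol v2 provided both energies and geometries. The ligands on Cu2 at the start include bipyridine and a deprotonated pyrrolidinone. N4 sits in a five-membered ring and is bonded to the carbonyl carbon. In the drawing an arrow marks a bond for which the ligand gives both electrons. At the start the two molecules form a single complex. At the start the aryl halide lies beside the complex and is not bound to Cu2, so the barrier holds its whole approach. All three points were computed with paired spins, as a singlet.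

The forecaster had the drawing, the kind of step, the method and a note on the starting form, but no number. The forecaster took copper as plus-one, held by the neutral bipyridine and the anionic lactam nitrogen N4, and judged the metal a reasonably good nucleophile, though the climb to plus-three stayed costly for its tightly held d electrons. It saw the electronegative atoms of the fused rings and the fluorophenyl group making the antibonding orbital of C1-Br3 fairly accessible, while the electron-rich ring at C1 and the crowding from the neighbouring aryl group kept activation from being very easy. It pictured a concerted saddle point, with Cu2 donating into C1-Br3 as Br3 gained negative charge, and it reasoned that the gas phase offered no stabilisation of that charge separation and that the start probably kept some weak contact energy. The end it took as a crowded plus-three copper species with a weak metal-bromide arrangement, lying above the start, with the new Cu2-C1 bond and the strong donors limiting the penalty. An uphill step, it concluded, called for a fairly late saddle point, with Cu2-C1 almost formed and C1-Br3 well stretched.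

OrbMol v2 aims to copy ωB97M-V/def2-TZVPD; a small network trained at that level on similar steps corrected the electronic energies. The electronic energies hold no zero-point energy. The zero is the first minimum, with gas-phase electronic energy. The step carries a barrier of 26.8 kcal/mol. One arrangement and conformer of the partners was followed, and a lower one is not ruled out. On the barrier the forecaster gave 25.0 kcal/mol, which is 1.8 kcal/mol too low. The second minimum sits 19.6 kcal/mol above the first. On the end minus the start the forecaster said 10.0 kcal/mol, which is 9.6 kcal/mol too low. The profile also holds a barrier that comes to 7.2 kcal/mol for the way back.

Now the geometry. At the start C1-Br3 is 1.86 Å, at the transition state 2.18 Å, at the end 2.88 Å. For C1-Br3 at the saddle the guess stood at 2.20 Å, 0.02 Å too long. At the transition state Cu2-C1 is 2.03 Å, at the end 1.88 Å. The forecast of 1.99 Å for Cu2-C1 at the saddle proved 0.04 Å too short. At the transition state Cu2-Br3 is 2.39 Å, at the end 2.31 Å. The angle C1-Cu2-Br3 runs from 59° in the transition state to 86° at the end. Cu2-N4 moves from 1.97 Å at the saddle to 1.89 Å at the end. The angle N4-Cu2-C1 is 97° in the transition state and 86° at the end.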